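Notes on this step, for later use.

The forecaster saw only the structures, the bonds that change, the level, the medium and what was asked, and it saw no number of the calculation. The step as drawn: `C[CH:4]=[N+:6]=[N-:5].Clc1cccc(C[C:8]#[CH:2])c1>>C[C@@H:4]1[N:6]=[N:5][CH:2]=[C:8]1Cc1cccc(Cl)c1`. The step drawn here, read from left to right, is a 1,3-dipolar cycloaddition of a diazo compound to an alkyne. Also, partner A is `C[CH:4]=[N+:6]=[N-:5]`, which bears C4, N5 and N6, and partner B is `[CH:2]#[C:8]Cc1cccc(Cl)c1`, which bears C2 and C8.

Reading the drawing: C4 carries a methyl group and a hydrogen and is doubly bonded to N6, which is doubly bonded to the end nitrogen N5. N6 bears the plus charge and N5 the minus charge. C2 is the terminal alkyne carbon with its hydrogen. C8 is the internal alkyne carbon, tied to a methylene group that leads to a benzene ring with a chlorine on it. Two bonds form, C4-C8 and N5-C2, and a ring of five atoms closes: C4, N6, N5, C2, C8. C4-N6 drops to a single bond. C8-C2 is drawn triple in partner B and double in the ring.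

The forecaster reasoned that C4 would be the nucleophilic end of the dipole and would normally prefer the terminal alkyne carbon. The forecaster judged the drawn orientation the less natural one, with C4 going to the internal carbon C8. It thought the methyl group on C4 would raise the nucleophilicity of the dipole somewhat. It reasoned that the alkyl substituent on C8 would make the alkyne less electrophilic and would get in the way at the carbon-carbon site. The chloroaryl ring should exert only a minor inductive pull across its methylene spacer. The forecaster concluded that the barrier would stand somewhat above that of a plain diazoalkane with a plain alkyne, and it fixed on one figure above the complex of the two partners. For the geometry, the forecaster expected C4-C8 to be slightly longer than N5-C2, with C8 as the less electrophilic carbon. It argued that the exothermic ring closure would keep the saddle point away from a product-like geometry. The forecaster concluded that the transition state would be central.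

Now the calculation. What follows is electronic energy at ωB97M-V/def2-TZVP on geometries from B3LYP-D3(BJ)/def2-SVP in the gas phase, with each barrier counted from the complex of the two partners, wherever nothing else is named.

How high is the step? In the calculation, the 16.2 kcal/mol of electronic energy to distort partner A, the 10.7 kcal/mol of electronic energy to distort partner B and the electronic interaction energy of -16.4 kcal/mol between them add up to the barrier of 10.5 kcal/mol in electronic energy above the separated molecules at B3LYP-D3(BJ)/def2-SVP in the gas phase. Side by side, the electronic distortion energy of partner B at B3LYP-D3(BJ)/def2-SVP in the gas phase, 10.7 kcal/mol, is smaller than that of partner A, 16.2 kcal/mol. The number to carry forward is a barrier of 19.3 kcal/mol above the complex of the two partners, in electronic energy at ωB97M-V/def2-TZVP//B3LYP-D3(BJ)/def2-SVP in the gas phase. The blind forecast of 17.0 kcal/mol for the barrier in electronic energy above the complex of the two partners at ωB97M-V/def2-TZVP//B3LYP-D3(BJ)/def2-SVP in the gas phase was 2.3 kcal/mol too low. The whole step carries a -53.9 kcal/mol reaction energy between the minima at the two ends of the path, in electronic energy at ωB97M-V/def2-TZVP//B3LYP-D3(BJ)/def2-SVP in the gas phase.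

On to the geometry. For the new carbon-carbon bond, the optimised structure has a C4-C8 distance of 2.27 Å at the transition state, and the path ends at a C4-C8 distance of 1.50 Å at the product end of the path. The blind forecast of 2.30 Å for C4-C8 at the transition state was 0.03 Å too long, which counts as a hit. For the new nitrogen-carbon bond, the saddle point has an N5-C2 distance of 2.31 Å, and the path ends at an N5-C2 distance of 1.43 Å at the product end of the path. The blind forecast of 2.25 Å for N5-C2 at the transition state was 0.06 Å too short, which counts as a hit.

Last question: the look of the transition state. By bond order is meant the Wiberg bond order in the IAO basis, by charge the IAO charge, at B3LYP-D3(BJ)/def2-SVP. The bond order of C4-C8 at the transition state, 0.29, and that of N5-C2, 0.26, are about the same. In the partners' own bonds, the saddle point shows a bond order of 1.30 for C4-N6 at the transition state, a bond order of 2.57 for C8-C2 and a bond order of 2.29 for N6-N5. Along the path the bonds change in one stage. C4-C8 has made 29% of its change in bond order at the transition state, and N5-C2 has made 23% of its change in bond order. On average the two forming bonds stand at 26% of their change in bond order. The blind forecast that the transition state would be central does not hold: this is an early transition state.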